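We stand at the reactant end of the path, with the whole step drawn on the board: `CS[C:5](=[S:1])[O:8][c:2]1ccc(C2OCCO2)cc1>>CS[C:5]([S:1][c:2]1ccc(C2OCCO2)cc1)=[O:8]`. As drawn, from left to right, this step is a 1,3 shift of an aryl group from oxygen to sulfur in O-aryl thiono compounds.

Let us read the left side atom by atom. C5 carries a double bond to S1, a single bond to O8 and a single bond to the sulfur of a methylthio group. O8 in turn holds the benzene ring through C2. Opposite C2 on that ring, in the para position, stands a five-membered ring with two oxygens, attached through the carbon between them. None of its atoms carries a label, and the drawing leaves it unchanged.

Now the right side. C2 is bonded to S1, and C5 carries a double bond to O8, a single bond to S1 and the same methylthio group. Comparing the two sides, the C2-S1 bond forms and the C2-O8 bond breaks. O8-C5 rises to a double bond, and C5-S1 drops to a single bond. The atoms O8, C5 and S1 form a chain on both sides, and C2 is the atom that changes its neighbour.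

Two conventions go up in the corner of the board. From here on, energies are given in electronic energy at B3LYP-D3(BJ)/def2-SVP in the gas phase and a barrier is counted from the minimum at the reactant end of the path, unless something else is named. Likewise, the charges are IAO charges and the bond orders are of Wiberg's kind, in the IAO basis.

The path runs in one stage. How high is the pass that takes C2 from O8 to S1? The calculation finds a barrier of 40.6 kcal/mol above the minimum at the reactant end of the path, in electronic energy at B3LYP-D3(BJ)/def2-SVP in the gas phase. Right beside it we write a barrier of 42.0 kcal/mol above the minimum at the reactant end of the path, in electronic energy at ωB97M-V/def2-TZVP//B3LYP-D3(BJ)/def2-SVP in the gas phase.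

Where on the path does the transition state lie? The transition state comes at 47% of the stretch of the path in which the bonds change. How far have the two bonds at C2 come in bond order there? The two forming and breaking bonds have made 53% of their change in bond order at the transition state, on average: by that measure (under 40% early, over 60% late) it is central; where it lies on the way, in per cent of the stretch, is another measure.

We read C2 and its bonds to S1 and O8 off the computed path: once 47% of the stretch of the path in which the bonds change lies behind, the electronic energy at B3LYP-D3(BJ)/def2-SVP in the gas phase has come to 40.6 kcal/mol above the minimum at the reactant end of the path; C2-S1 measures 2.32 Å (bond order 0.52), C2-O8 measures 1.87 Å (0.42).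

We stay with C2-S1 and C2-O8: once 75% of that stretch lies behind, the energy has come to 29.0 kcal/mol; C2-S1 measures 2.14 Å (bond order 0.84), C2-O8 measures 2.12 Å (0.11).

At 75% of that stretch the path is not yet at its end: the energy there lies 42.0 kcal/mol above the minimum at the product end of the path. The calculation gives a -13.0 kcal/mol reaction energy between the minima at the two ends of the path, in electronic energy at B3LYP-D3(BJ)/def2-SVP in the gas phase.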